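`C[C:8]#[N+:4][S-:9].C[CH:1]=[O:3]`

Two bonds form, C8-C1 and S9-O3, in `C[C:8]#[N+:4][S-:9].C[CH:1]=[O:3]>>C[C:8]1=[N:4][S:9][O:3][C@H:1]1C`. As drawn, nothing breaks outright. C1-O3 drops to a single bond, and C8-N4 is drawn triple in the nitrile sulfide and double in the product. Reading the left side: C8 carries a methyl group and is joined to N4, which carries the formal positive charge, and S9 at the end of the chain carries the formal negative charge. In the other partner, C1 carries a methyl group and a hydrogen and is double-bonded to O3. C8 pairs with C1, and S9 pairs with O3. The formal charges are gone on the right side. The product `CC1=NSO[C@H]1C` is a five-membered ring.

As drawn, from left to right, this step is a 1,3-dipolar cycloaddition of a nitrile sulfide to a carbonyl group.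

This way round is computed here as a rival to the other one; whether partners of these two kinds take it in an experiment is not said here.

So, questions for later me. How high is the saddle point between these two ends? Counted from where? How far does that number move when the same geometries go to other levels?

Any energy needs its convention pinned down, and here it is this: unless something else is named, an energy here is an electronic energy at ωB97M-V/def2-TZVP on geometries from B3LYP-D3(BJ)/def2-SVP in the gas phase, and a barrier is counted from the separated molecules. On that footing, the step has to clear a barrier in electronic energy above the separated molecules at ωB97M-V/def2-TZVP//B3LYP-D3(BJ)/def2-SVP in the gas phase that comes to 19.7 kcal/mol.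

That is one number for this saddle point, and the next one is a separate number. The two partners can also sit in a complex, and that minimum is a starting point of its own. Here the same saddle point carries a barrier in electronic energy above the complex of the two partners at ωB97M-V/def2-TZVP//B3LYP-D3(BJ)/def2-SVP in the gas phase that comes to 26.7 kcal/mol.

The gap between the two zeros also has a number of its own. Counted from the complex of the two partners the barrier in electronic energy at B3LYP-D3(BJ)/def2-SVP in the gas phase is 8.6 kcal/mol higher than counted from the separated molecules. Keep basis-set superposition in mind: with a double-zeta basis, partners that sit close use each other's basis functions, so the complex and the saddle point both come out a few kcal/mol too low relative to the separated molecules.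

Next variable: leave the structures alone, go back to the separated molecules as the zero, and swap the method. Side by side, keeping the structures of the saddle point and of the minima on both sides as B3LYP-D3(BJ)/def2-SVP gave them, the barrier in electronic energy above the separated molecules in the gas phase is 15.0 kcal/mol at B3LYP-D3(BJ)/def2-SVP, 17.2 kcal/mol at B3LYP-D3(BJ)/def2-TZVP, 13.9 kcal/mol at PBE0-D3(BJ)/def2-SVP, 19.0 kcal/mol at ωB97X-D/def2-SVP and 19.7 kcal/mol at ωB97M-V/def2-TZVP. Each one is worth writing down as a shift against the level that produced the geometries. Changing the basis alone, set against B3LYP-D3(BJ)/def2-SVP, B3LYP-D3(BJ)/def2-TZVP//B3LYP-D3(BJ)/def2-SVP raises the barrier, counted from the separated molecules, by 2.2 kcal/mol, both in electronic energy in the gas phase. Changing the functional, set against B3LYP-D3(BJ)/def2-SVP, PBE0-D3(BJ)/def2-SVP//B3LYP-D3(BJ)/def2-SVP lowers the barrier, counted from the separated molecules, by 1.1 kcal/mol, both in electronic energy in the gas phase. With the remaining functional, set against B3LYP-D3(BJ)/def2-SVP, ωB97X-D/def2-SVP//B3LYP-D3(BJ)/def2-SVP raises the barrier, counted from the separated molecules, by 4.0 kcal/mol, both in electronic energy in the gas phase.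

Last question: where does the step lead, once the five-membered ring has closed?

The step has a reaction energy in electronic energy between the minima at the two ends of the path at B3LYP-D3(BJ)/def2-SVP in the gas phase that comes to -5.9 kcal/mol.

The path shows a reaction energy in electronic energy between the minima at the two ends of the path at ωB97M-V/def2-TZVP//B3LYP-D3(BJ)/def2-SVP in the gas phase that comes to -17.9 kcal/mol.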